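The nitrone `C=CC[N+:7](=[CH2:8])[O-:2]` carries an allyl group on N7, and its C8 is a plain methylene end with no carbon substituent. O2 stands on N7 and bears the formal negative charge. In the alkene `C1C[CH:3]=[CH:5]O1`, a five-membered ring, the ring oxygen is bonded directly to C5, whereas C3 has a ring methylene next to it.

Two pairings of these ends are possible. One is the pairing of `C=CC[N+:7](=[CH2:8])[O-:2].C1C[CH:3]=[CH:5]O1>>C=CC[N:7]1[CH2:8][C@@H:3]2CCO[C@@H:5]2[O:2]1`, drawn for path 1, where C8-C3 and O2-C5 form; it belongs to path 1 and path 2, and it leaves C5 bonded to two oxygens. The other is the pairing of `C=CC[N+:7](=[CH2:8])[O-:2].C1C[CH:3]=[CH:5]O1>>C=CC[N:7]1[CH2:8][C@@H:5]2OCC[C@@H:3]2[O:2]1`, drawn for path 3, where C8-C5 and O2-C3 form; it belongs to path 3 and path 4. In all four, C8-N7 and C3-C5 each drop to a single bond. Within each pairing the two paths go by different names: path 1 and path 3 are endo, path 2 and path 4 are exo.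

From these structures the forecaster reasoned that the ring oxygen would leave C5 as the electron-poorer end of the alkene and C3 as the nucleophilic end. It reasoned that C8 would be the electrophilic site of the nitrone and should pair with C3. The forecaster expected that O2 would then go to C5 and that the two oxygens on that carbon would stabilise the product. It argued that the opposite pairing would mismatch the polarity and lose that stabilisation. The forecaster expected that path 1 and path 2 would lie below path 3 and path 4. Within each pairing the forecaster expected that the exo path would lie below the endo path, and that this split would be smaller than the split between pairings.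

The level is ωB97M-V/def2-TZVP//B3LYP-D3(BJ)/def2-SVP in the gas phase, the energies are given in electronic energy and a barrier is counted from the separated molecules, unless something else is named. The blind forecast that the barriers would rise in the order path 2, path 1, path 4 and path 3 holds as far as the calculation tells them apart: in rising order of the barrier in electronic energy above the separated molecules at ωB97M-V/def2-TZVP//B3LYP-D3(BJ)/def2-SVP in the gas phase: path 2, 11.1 kcal/mol; path 4, 13.6 kcal/mol, and path 1, 14.1 kcal/mol, about the same; path 3, 17.1 kcal/mol.

The saddle points come next, and the bond orders are of Wiberg's kind, in the IAO basis, at B3LYP-D3(BJ)/def2-SVP. Path 1, endo, has C8-C3 at 2.17 Å and O2-C5 at 2.25 Å at the transition state of path 1. At that point C8-C3 stands at 40% of its change in bond order, and O2-C5 stands at 27% of its change in bond order. Path 2, exo, with the same two new bonds, shows C8-C3 at 2.22 Å and O2-C5 at 2.23 Å at the transition state of path 2. There C8-C3 stands at 37% of its change in bond order, and O2-C5 stands at 28% of its change in bond order. In the other pairing, path 3, endo, has C8-C5 at 2.13 Å and O2-C3 at 2.18 Å at the transition state of path 3. Here C8-C5 stands at 41% of its change in bond order, and O2-C3 stands at 34% of its change in bond order. Path 4, exo, shows C8-C5 at 2.17 Å and O2-C3 at 2.14 Å at the transition state of path 4. For this path C8-C5 stands at 40% of its change in bond order, and O2-C3 stands at 35% of its change in bond order. The transition state is early in all four paths.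

On the choice among the paths, path 2 is favoured over path 4, of the paths computed, and the barrier in electronic energy above the separated molecules at ωB97M-V/def2-TZVP//B3LYP-D3(BJ)/def2-SVP in the gas phase of path 4 lies 2.5 kcal/mol above that of path 2.

Beside these stands a second set of barriers. For path 2 the calculation gives a barrier of 5.8 kcal/mol in electronic energy above the separated molecules at B3LYP-D3(BJ)/def2-SVP in the gas phase on path 2. Path 1 comes to a barrier of 7.4 kcal/mol in electronic energy above the separated molecules at B3LYP-D3(BJ)/def2-SVP in the gas phase on path 1. Path 4 shows a barrier of 8.2 kcal/mol in electronic energy above the separated molecules at B3LYP-D3(BJ)/def2-SVP in the gas phase on path 4. Path 3 has a barrier of 10.8 kcal/mol in electronic energy above the separated molecules at B3LYP-D3(BJ)/def2-SVP in the gas phase on path 3.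

The products are `C=CCN1C[C@@H]2CCO[C@@H]2O1` from path 1, `C=CCN1C[C@H]2CCO[C@H]2O1` from path 2, `C=CCN1C[C@@H]2OCC[C@@H]2O1` from path 3 and `C=CCN1C[C@H]2OCC[C@H]2O1` from path 4. Within each pairing the products as drawn are mirror images, but the hand is arbitrary: each path gives both enantiomers. In rising order of the reaction energy in electronic energy between the separate, relaxed molecules of the two sides at ωB97M-V/def2-TZVP//B3LYP-D3(BJ)/def2-SVP in the gas phase: path 1, -41.4 kcal/mol, and path 2, -41.4 kcal/mol, about the same; path 3, -38.0 kcal/mol, and path 4, -38.0 kcal/mol, about the same.

Does the reaction energy go along with the barrier here?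

Among the four paths, in every pair that differs in both, the lower barrier in electronic energy above the separated molecules at ωB97M-V/def2-TZVP//B3LYP-D3(BJ)/def2-SVP in the gas phase goes with the lower reaction energy between the separate, relaxed molecules of the two sides; in two further pairs the barrier differs though the reaction energy does not.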